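Take the ring in `O=C(C(F)(F)F)[C:6]1=[CH:3][C@@H:5](c2ccccc2)[N:1]=[N:2][CH2:4]1` and look at what hangs on it. It has six members, four carbons and two nitrogens, with N1 and N2 joined by a double bond. C5, on one side of that nitrogen pair, carries a phenyl group and one hydrogen, and it is the ring's one stereocentre as drawn. C4, on the other side, is a plain methylene with two hydrogens. C3 is a vinylic carbon with one hydrogen, double-bonded to C6. C6 carries a trifluoroacetyl group, so the ketone carbonyl is attached directly to the ring double bond.

The reaction as drawn is `O=C(C(F)(F)F)[C:6]1=[CH:3][C@@H:5](c2ccccc2)[N:1]=[N:2][CH2:4]1>>O=C(C(F)(F)F)[C:6](/[CH:3]=[CH:5]\c1ccccc1)=[CH2:4].[N:1]#[N:2]`. The step drawn here, read from left to right, is a retro-Diels-Alder loss of dinitrogen from a 3,6-dihydropyridazine to a diene.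

The ring opens at its two carbon-nitrogen bonds: C5-N1 breaks and C4-N2 breaks. That releases N1 and N2 as dinitrogen, and N2-N1 rises to a triple bond. The four carbons stay joined as a chain, and their double bonds shift along it: C6-C4 rises to a double bond, C5-C3 rises to a double bond, and C3-C6 drops to a single bond. No carbon-carbon bond breaks, and the phenyl and trifluoroacetyl groups stay on their carbons. In the open-chain product `[CH2:4]=[C:6](/[CH:3]=[CH:5]\c1ccccc1)C(=O)C(F)(F)F`, C4 is a terminal methylene, and C5 is a vinylic carbon with its phenyl group drawn cis to C6 across the new double bond. The stereocentre at C5 is gone.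

The geometries come from B3LYP-D3(BJ)/def2-SVP; the barriers, electronic energies in the gas phase, count from the reactant at its lowest located minimum. 10.7 kcal/mol at M06-2X/def2-TZVP, 12.5 kcal/mol at ωB97M-V/def2-TZVP: this step's barrier moves by +1.8 kcal/mol between the two. For that change the class's median is +1.1 kcal/mol over 326 steps computed alike; eight of ten lie between +0.9 kcal/mol and +1.5 kcal/mol; this step lies over the upper end of that span. What to allow for on a next step of this class computed alike: 0.4 kcal/mol around the barrier at M06-2X/def2-TZVP with the class's median added, as in eight of ten or more of these steps. Held against this step: the sum, 11.8 kcal/mol, lies 0.7 kcal/mol from the barrier at ωB97M-V/def2-TZVP, 12.5 kcal/mol: outside the allowance.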